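`c1ccc([CH2:3][S:1][S@@:7](c2ccco2)=[O:2])cc1`

A ring of five reacting atoms, H3, C3, S1, S7 and O2, is where the bonds change at the saddle point of this step: `c1ccc([CH2:3][S:1][S@@:7](c2ccco2)=[O:2])cc1>>c1coc([S:7][OH:2])c1.c1ccc([CH:3]=[S:1])cc1`. The step drawn here, read from left to right, is a syn elimination of a thiosulfinate over five centres, giving a thiocarbonyl compound and a sulfenic acid.

Start with the left-hand side, `[O:2]=[S@@:7]([S:1][CH2:3]c1ccccc1)c1ccco1`. C3 carries the phenyl ring and is joined to S1. S1 is joined to S7, and S7 carries O2 and the furan ring. On the right-hand side stand `[OH:2][S:7]c1ccco1` and `[S:1]=[CH:3]c1ccccc1`. Reading across, H3 has to leave C3 and end up on O2: H3-O2 forms, while H3-C3 and S1-S7 break. C3-S1 rises to a double bond and S7-O2 drops to a single bond.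

A chemist planning around this step wants a number for the barrier, and any such number is a number at some level. The saddle point and the minima on both sides were optimised at B3LYP-D3(BJ)/def2-SVP, and every other level here is a single point on those structures. How high is the barrier at the level of the optimisation? What do the other levels give for the very same structures? And how far apart do those answers lie? The level is B3LYP-D3(BJ)/def2-SVP in the gas phase, the energies are given in electronic energy and a barrier is counted from the reactant at its lowest located minimum, unless something else is named.

On those structures, the step needs a 16.0 kcal/mol barrier above the reactant at its lowest located minimum, in electronic energy at B3LYP-D3(BJ)/def2-SVP in the gas phase. The first single point returns a 14.9 kcal/mol barrier above the reactant at its lowest located minimum, in electronic energy at B3LYP/6-31G(d)//B3LYP-D3(BJ)/def2-SVP in the gas phase. The second comes to a 23.5 kcal/mol barrier above the reactant at its lowest located minimum, in electronic energy at B3LYP-D3(BJ)/def2-TZVP//B3LYP-D3(BJ)/def2-SVP in the gas phase. The third brings a 23.2 kcal/mol barrier above the reactant at its lowest located minimum, in electronic energy at ωB97X-D/6-311+G(d,p)//B3LYP-D3(BJ)/def2-SVP in the gas phase.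

Now the two ends of the path: how do the products stand against the reactant? The level of the optimisation has a reaction energy that comes to 7.7 kcal/mol between the separate, relaxed molecules of the two sides, in electronic energy at B3LYP-D3(BJ)/def2-SVP in the gas phase. The first single point has a reaction energy that comes to -3.2 kcal/mol between the separate, relaxed molecules of the two sides, in electronic energy at B3LYP/6-31G(d)//B3LYP-D3(BJ)/def2-SVP in the gas phase. Next stands a reaction energy that comes to 14.3 kcal/mol between the separate, relaxed molecules of the two sides, in electronic energy at B3LYP-D3(BJ)/def2-TZVP//B3LYP-D3(BJ)/def2-SVP in the gas phase. The third single point closes the row with a reaction energy that comes to 4.5 kcal/mol between the separate, relaxed molecules of the two sides, in electronic energy at ωB97X-D/6-311+G(d,p)//B3LYP-D3(BJ)/def2-SVP in the gas phase.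

Back to the barrier, and to the distance between levels. For the second single point, with B3LYP-D3(BJ)/def2-SVP as the reference, B3LYP-D3(BJ)/def2-TZVP//B3LYP-D3(BJ)/def2-SVP gives a barrier, counted from the reactant at its lowest located minimum, that is 7.5 kcal/mol higher, in electronic energy in the gas phase. For the third, with B3LYP-D3(BJ)/def2-SVP as the reference, ωB97X-D/6-311+G(d,p)//B3LYP-D3(BJ)/def2-SVP gives a barrier, counted from the reactant at its lowest located minimum, that is 7.2 kcal/mol higher, in electronic energy in the gas phase. Outside that comparison, ωB97M-V/def2-TZVP, which benchmarks usually find more accurate, gives this step a barrier of 27.9 kcal/mol and a reaction energy of +13.9 kcal/mol on the same geometries.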